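`N#CC/[CH:5]=[CH:9]/[CH2:4][B:3](Cl)Cl>>N#CC[C@H:5]([CH:9]=[CH2:4])[B:3](Cl)Cl`

`Cl[B:3](Cl)[CH2:4]/[CH:9]=[CH:5]/C1CCC1>>Cl[B:3](Cl)[C@@H:5](C1CCC1)[CH:9]=[CH2:4]`

Read from left to right, both reactions drawn here are of one class: each is a 1,3-borotropic shift of an allylboron compound.

One group separates the two structures: C5 bears a cyanomethyl group in the cyanomethyl member and a cyclobutyl group in the cyclobutyl member. The cyanomethyl group is a methylene carrying a cyano group. The cyclobutyl group is a ring of four carbons, attached through one of them. Everything else in the two starting molecules is shared. Each has a dichloroboryl group, B3 with its two chlorines, on the methylene carbon C4. C4 is joined to C9, and C9 carries a double bond to C5. Boron therefore stands at one end of a three-carbon allyl unit, with the changed group at the other end. In both members, B3-C5 forms and B3-C4 breaks in the same step. Along the carbon chain, C4-C9 rises to a double bond and C9-C5 drops to a single bond. C5 is thus an atom that gains a bond, and the changed group sits directly on it. In each product, C5 holds B3, a hydrogen, the changed group and C9. C5 is a stereocentre, drawn with one configuration, and C9 and C4 form a terminal vinyl group.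

Two barriers that lie 1.0 kcal/mol or less apart count as too close to call; both members' barriers are counted from the reactant at its lowest located minimum; all barriers here are electronic energies from one level, B3LYP-D3(BJ)/def2-SVP; one set of geometries, from the gas phase, serves both media.

In the gas phase one finds a barrier of 24.7 kcal/mol for the cyanomethyl member and of 23.8 kcal/mol for the cyclobutyl member; the gap, 0.9 kcal/mol, is too close to call.

The cyanomethyl member comes to a barrier of 22.1 kcal/mol in a conductor-like polarizable continuum model of acetonitrile, the cyclobutyl member to one of 20.7 kcal/mol; between the two lies a gap of 1.4 kcal/mol, the cyclobutyl member being the lower.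

Going from the gas phase to the conductor-like model of acetonitrile, the barrier of the cyanomethyl member moves by -2.6 kcal/mol, that of the cyclobutyl member by -3.1 kcal/mol: the gap (the cyclobutyl member's barrier less the cyanomethyl member's) goes from -0.9 kcal/mol to -1.4 kcal/mol and so moves by 0.5 kcal/mol.

Across 130 counted pairs of 95 reactions in this class, the sizes of the moves have these medians: 2.6 kcal/mol for a barrier, 0.3 kcal/mol for a gap; for eight of ten gaps the move is 0.5 kcal/mol or less; taken over the 88 pairs whose gap is called in the gas phase: the same order in the conductor-like model of acetonitrile in 82, the other order in none, too close to call in 6; the class's count takes in this pair too.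

Where a further pair of the class comes in, what the gap is in the gas phase serves as the estimate in the conductor-like model of acetonitrile, and eight of ten stay within 0.5 kcal/mol of that; the barriers themselves move at least twice as far: 2.6 kcal/mol in the median against 0.3 kcal/mol; none of these numbers says how accurate the continuum model is.

With 0.5 kcal/mol, the move of this pair's gap lies within the allowance of 0.5 kcal/mol; the order of the two is too close to call in the gas phase and called in the conductor-like model of acetonitrile, with the cyclobutyl member the lower.

How often such an estimate holds was counted on some computed cases of the class; for further cases it may hold less often.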